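`Cl[C:9]([CH:4]=[C:6]=[O:10])=[O:2].C[C:3](CC(F)F)=[O:1]>>C[C@:3]1(CC(F)F)[O:2][C:9](Cl)=[CH:4][C:6](=[O:10])[O:1]1`

`Cl[C:9]([CH:4]=[C:6]=[O:10])=[O:2].C[C:3](CC1CC1)=[O:1]>>C[C@@:3]1(CC2CC2)[O:2][C:9](Cl)=[CH:4][C:6](=[O:10])[O:1]1`

The pair shown is made of two reactions of a single class: from left to right as drawn, a [4+2] cycloaddition of an alpha-oxoketene with a carbonyl compound to a 1,3-dioxin-4-one each time.

The same alpha-oxoketene stands on the left-hand side of the difluoromethyl member and of the cyclopropyl member: chlorine and a double bond to O2 on C9, a single bond from C9 to C4, and the chain C4, C6, O10 joined by two double bonds. The second molecule on that side, in each member, is a ketone whose carbonyl carbon C3 is double-bonded to O1 and carries a methyl group and a methylene group. The right-hand side of each reaction is one molecule, built on a six-membered ring with two oxygen atoms in it. That ring runs C3, O2, C9, C4, C6, O1 and back to C3. Two bonds are new on this side, O2-C3 and C6-O1. O2-C9, C4-C6 and C3-O1 each drop to a single bond, and C9-C4 rises to a double bond. The one group changed hangs on the methylene carbon of the ketone: a difluoromethyl group in the difluoromethyl member, a cyclopropyl group in the cyclopropyl member. On the left-hand side, that methylene carbon separates the group from C3. On the right-hand side, it separates the group from the ring atom C3 in the same way, further off than any atom next to C3.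

One definition serves both members: right-hand side less left-hand side, taken between the separate, relaxed molecules of the two sides; structures are not part of the comparison: reactants and products are those optimised at B3LYP-D3(BJ)/def2-SVP for both levels; the reaction energies compared are electronic ones, for the gas phase; a difference of 1.0 kcal/mol or less is too close to call; above that, the lower reaction energy is the more negative or less positive one.

The reaction energies at B3LYP-D3(BJ)/def2-SVP are -19.4 kcal/mol (the difluoromethyl member) and -20.3 kcal/mol (the cyclopropyl member): too close to call, the difference being 0.9 kcal/mol.

For the reaction energy at ωB97M-V/def2-TZVP the calculation returns -19.0 kcal/mol for the difluoromethyl member and -20.7 kcal/mol for the cyclopropyl member: the cyclopropyl member is lower in reaction energy by 1.7 kcal/mol.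

Subtracting the difluoromethyl member's reaction energy from the cyclopropyl member's gives the energy of a formal exchange: the cyclopropyl member's reaction forwards, the difluoromethyl member's backwards.

The step from B3LYP-D3(BJ)/def2-SVP to ωB97M-V/def2-TZVP changes the reaction energy of the difluoromethyl member by +0.4 kcal/mol and that of the cyclopropyl member by -0.4 kcal/mol; the difference was -0.9 kcal/mol and becomes -1.7 kcal/mol: a change of 0.8 kcal/mol.

From 468 reactions of this class 824 pairs were formed and counted: a pair's difference changes by a median of 0.6 kcal/mol, against 1.3 kcal/mol for a reaction energy alone, both as sizes; in eight pairs out of ten the change is 1.4 kcal/mol or less; ranking is possible at B3LYP-D3(BJ)/def2-SVP for 551 pairs: at ωB97M-V/def2-TZVP the ranking comes out the same in 472, opposite in 1, too close to call in 78; this pair was itself counted.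

For one more pair from the class, the difference at ωB97M-V/def2-TZVP can be put equal to the one at B3LYP-D3(BJ)/def2-SVP, a rule that is off by 1.4 kcal/mol or less eight times out of ten; of the 551 ranked pairs the ranking survives in 472; one reaction energy alone shifts by 1.3 kcal/mol in the median, at least double the 0.6 kcal/mol of a difference; the counts compare one setting with the other and give no verdict on either level.

This pair: a change of 0.8 kcal/mol in the difference, within the 1.4 kcal/mol that covers eight pairs in ten; no ranking can be given at B3LYP-D3(BJ)/def2-SVP; at ωB97M-V/def2-TZVP the cyclopropyl member is the lower.

How often such an estimate holds was counted on some computed cases of the class; for further cases it may hold less often.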